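Take the reaction as drawn, and look at which groups sit on the reacting atoms: `CC[S@:4](=O)[O:6][CH2:8][C:7]#[C:9]c1ccc(C)cc1>>CC[S:4](=O)(=[O:6])[C:9](c1ccc(C)cc1)=[C:7]=[CH2:8]`. The step drawn here, read from left to right, is a [2,3] rearrangement of a propargyl sulfinate to an allenyl sulfone. What sits at S4 on the left? You find an ethyl group, a doubly bonded oxygen and the singly bonded O6, and the sulfur is drawn with a defined configuration. O6 links S4 to C8, a methylene carbon. C8 is attached to C7, one end of the carbon-carbon triple bond C9-C7. At the other end of that triple bond, C9 carries a para-tolyl ring.

Now the right-hand side: what molecule do you have there? It is an allene carrying a sulfone. S4 holds the ethyl group and two doubly bonded oxygens, one of them O6, and its fourth bond goes to C9. C9 bears the para-tolyl ring and S4, and it is doubly bonded to C7. C7 is doubly bonded to C8, a terminal methylene group with two hydrogens.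

Which bonds differ between the two sides? C9-S4 is the new bond, and C8-O6 breaks. O6-S4 rises to a double bond, and C7-C8 rises to a double bond. C9-C7 is triple in the reactant and double in the product. At the transition state the reacting atoms form a ring of five atoms: S4, O6, C8, C7 and C9.

Electronic energies in the gas phase are used throughout; both levels are run on one set of geometries, from B3LYP-D3(BJ)/def2-SVP; by reaction energy is meant the difference between the reactant and the product, each at its lowest located minimum. For this step the calculation gives a reaction energy of 1.0 kcal/mol at B3LYP-D3(BJ)/def2-SVP and of -11.5 kcal/mol at ωB97M-V/def2-TZVP; that is a shift of -12.5 kcal/mol; so the reaction energy changes sign with the level. In this class, with 85 steps counted, the same change of level shifts the reaction energy by -12.5 kcal/mol in the median, by -13.7 kcal/mol to -11.4 kcal/mol in eight of ten; this step is not among those counted; it lies inside that span. With a further step of this class in hand, the class's rule gives that step's reaction energy at ωB97M-V/def2-TZVP as the one at B3LYP-D3(BJ)/def2-SVP less 12.5 kcal/mol, usually to within 1.2 kcal/mol (how far that span reaches from its median); it is the shift's spread that the margin measures: how near either level comes to the true value is another matter. Worked on this step, 1.0 kcal/mol less 12.5 kcal/mol makes -11.5 kcal/mol: the value at ωB97M-V/def2-TZVP, to the tenth; without the median shift the two values lie 12.5 kcal/mol apart.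

How often such an estimate holds was counted on some computed cases of the class; for further cases it may hold less often.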